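`Br[C:6]#[N+:2][O-:3].C1CC[C:7](=[S:1])C1`

Across four members that differ only in the group on C6, which quantity changes along with the barrier?

The bromo member serves as the drawn example: `Br[C:6]#[N+:2][O-:3].C1CC[C:7](=[S:1])C1>>Br[C:6]1=[N:2][O:3][C:7]2(CCCC2)[S:1]1`. Its two reactants are `Br[C:6]#[N+:2][O-:3]` and `C1CC[C:7](=[S:1])C1`, and its product is `Br[C:6]1=[N:2][O:3][C:7]2(CCCC2)[S:1]1`. The labels show that two bonds form, C6-S1 and O3-C7. C6-N2, drawn triple in the reactant, is drawn double in the product, and S1-C7 drops to a single bond. The formal charges on N2 and O3 are gone from the drawn product. The new ring holds C6, N2, O3, C7 and S1, and C7 stands in both rings of the product. At the transition state the reacting atoms form a ring of five atoms in every member.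

Only one position varies. The reactant with the sulfur atom is the same in all four members, and it brings S1 and C7 to the new ring. The other reactant changes at one place: the bromo member has `[O-:3][N+:2]#[C:6]Br`, the cyano member `N#C[C:6]#[N+:2][O-:3]`, the methyl member `C[C:6]#[N+:2][O-:3]` and the chloro member `[O-:3][N+:2]#[C:6]Cl`. The varied group is bonded directly to C6, the atom that takes up the new bond to S1, and it stays on C6 in every product. By the atom attached to C6 the members fall into two groups: a halogen atom in the bromo and chloro members, a carbon atom in the cyano and methyl members. Within the second group, the attached carbon carries three hydrogens in the methyl member and a triple bond to nitrogen in the cyano member.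

How high is the barrier in each member? The setting, unless another is named: electronic energy, ωB97M-V/def2-TZVP//B3LYP-D3(BJ)/def2-SVP, the gas phase, with a barrier measured from the separated molecules. Across the series the calculation ranks the members, in rising order of the barrier in electronic energy above the separated molecules at ωB97M-V/def2-TZVP//B3LYP-D3(BJ)/def2-SVP in the gas phase: the chloro member, 2.1 kcal/mol; the bromo member, 3.4 kcal/mol, and the methyl member, 4.0 kcal/mol, about the same; the cyano member, 6.6 kcal/mol. Between these values lies a range of 4.5 kcal/mol between the lowest and the highest value of the barrier in electronic energy above the separated molecules at ωB97M-V/def2-TZVP//B3LYP-D3(BJ)/def2-SVP in the gas phase in the series.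

The first quantity to set beside these barriers is the energy of the whole reaction. The calculation arranges the members, in rising order of the reaction energy in electronic energy between the separate, relaxed molecules of the two sides at ωB97M-V/def2-TZVP//B3LYP-D3(BJ)/def2-SVP in the gas phase: the chloro member, -55.6 kcal/mol; the bromo member, -52.9 kcal/mol; the cyano member, -46.9 kcal/mol, and the methyl member, -46.1 kcal/mol, about the same. Does the reaction energy go along with the barrier here?

Among the four members, in every pair that differs in both, the lower barrier in electronic energy above the separated molecules at ωB97M-V/def2-TZVP//B3LYP-D3(BJ)/def2-SVP in the gas phase goes with the lower reaction energy between the separate, relaxed molecules of the two sides; in one further pair the barrier differs though the reaction energy does not.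

Next come the two forming bonds at the transition state, starting with the one at the varied position. How far apart do C6 and S1 stand at that point? The optimised transition states place the members, in rising order of the length of C6-S1 at the transition state: the cyano member, 2.38 Å; the methyl member, 2.42 Å; the bromo member, 2.46 Å, and the chloro member, 2.49 Å, about the same. Does the C6-S1 distance go along with the barrier?

Among the four members, in every pair that differs in both, the lower barrier in electronic energy above the separated molecules at ωB97M-V/def2-TZVP//B3LYP-D3(BJ)/def2-SVP in the gas phase goes with the longer C6-S1 distance at the transition state; in one further pair the barrier differs though that distance does not.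

The other forming bond joins O3 to C7. In rising order of the length of O3-C7 at the transition state: the methyl member, 2.34 Å; the bromo member, 2.49 Å, and the chloro member, 2.52 Å, about the same; the cyano member, 2.56 Å.

A second measure of the same bonds comes from their orders: by bond order is meant the Wiberg bond order in the IAO basis, at B3LYP-D3(BJ)/def2-SVP. How far have the two forming bonds come in each member? The two forming bonds have made 21% of their change in bond order on average at the transition state of the bromo member, and the two forming bonds have made 23% of their change in bond order on average at the transition state of the cyano member. The two forming bonds have made 26% of their change in bond order on average at the transition state of the methyl member, and the two forming bonds have made 19% of their change in bond order on average at the transition state of the chloro member. Where on the path does that place the transition state? The transition state is early in all four members. How evenly do the two forming bonds change in each member? In rising order of the synchronicity at the transition state: the cyano member, 0.68; the bromo member, 0.83, and the chloro member, 0.83, about the same; the methyl member, 0.93.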